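`[Pd:4](<-[P:1](C(C)(C)C)(c1c(cccc1)-c1ccccc1)C(C)(C)C)([Br:6])[CH2:2][CH2:5]c1cn2cc(nc2c(N)n1)-c1ccc(OC)cc1`

Start with what stays put: the fused ring system, a five-membered ring sharing an edge with a six-membered ring, comes through the step untouched, along with its amino group, its methoxyphenyl group and every group on P1. Here is the step: `[Pd:4](<-[P:1](C(C)(C)C)(c1c(cccc1)-c1ccccc1)C(C)(C)C)([Br:6])[CH2:2][CH2:5]c1cn2cc(nc2c(N)n1)-c1ccc(OC)cc1>>[PdH:4]<-1(<-[P:1](c2c(cccc2)-c2ccccc2)(C(C)(C)C)C(C)(C)C)([Br:6])<-[CH:5](c2cn3cc(-c4ccc(OC)cc4)nc3c(n2)N)=[CH2:2]1`. The step is the loss of a beta hydrogen from a palladium alkyl to the metal. As drawn, Pd4-H5 forms, and C5-H5 breaks; C5 joins Pd4 as part of the bound alkene. Reading the chain outward from the metal, C2 sits on Pd4, C5 sits on C2, and C5 holds the six-membered ring of the fused system. In the starting complex Pd4 carries a biphenylyl di-tert-butylphosphine and bromide. At the start H5 and C5 are held by Pd4 in an agostic contact that is not drawn. Both geometries and energies are those of the neural network potential OrbMol v2.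

The forecaster had the kind of step, the drawing and a short note on the start, and no number. It reasoned that the C5-H5 bond already filled the open site on Pd4, leaving that bond stretched and weakened, with little motion left beyond H5 sliding onto the metal while C2 and C5 built their double bond. It took the phosphine to keep the metal low-coordinate, and it judged that this strong donor, sitting opposite C2, had already loosened Pd4-C2, while the weaker donor Br6, opposite H5, suited the incoming hydride. The ring on C5 looked helpful to the forming double bond, though it added some crowding near the phosphine and offered only modest help at the metal, and all of this pointed the forecaster to a small barrier. For the end of the step it weighed a new metal-hydride bond and alkene donation against the lost carbon-hydrogen and alkyl bonds, and it settled on a product slightly uphill. It pictured a late saddle point, with Pd4-H5 almost formed and C5-H5 well stretched.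

Now the calculation, energies first. OrbMol v2 was fitted to ωB97M-V/def2-TZVPD, and a small network trained at that level on like steps corrected its electronic energies. At the start C2 stands across Pd4 from P1, at the end the former H5 from Br6; forms with the ligands rearranged were left out. The measure is gas-phase electronic energy, from the starting form, where nothing else is named. The calculation yields a 1.8 kcal/mol barrier in electronic energy. The barrier belongs to a single starting conformer. The guess for the barrier in electronic energy, 6.0 kcal/mol, was 4.2 kcal/mol too high. The second minimum sits 1.9 kcal/mol below the first in electronic energy. On end minus start in electronic energy the forecaster named 3.5 kcal/mol, which is 5.4 kcal/mol too high. One barrier of the step, forward or back, lies near the method's error. Zero-point energy is left out of the electronic energies, and a hydrogen moves in this step. On the free-energy side the step comes to 1.3 kcal/mol as the free energy of activation at 298 K and one atmosphere (low modes treated after Grimme). The correction enters the electronic energy only, and the thermal terms are the potential's own. In free energy at 298 K the end lies at -1.6 kcal/mol against the start.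

Then the distances, beginning with the atom in transit. C5-H5 is 1.20 Å in the starting form and 1.60 Å at the top of the barrier. On C5-H5 in the transition state the forecaster offered 1.50 Å, which is 0.10 Å too short. Pd4-H5 runs from 1.54 Å at the top of the barrier to 1.50 Å in the final form. The guess for Pd4-H5 in the transition state, 1.58 Å, was 0.04 Å too long. The carbon pair that ends as the alkene gets its turn next. In the starting form Pd4-C5 is 2.30 Å, at the top of the barrier 2.27 Å. At the top of the barrier Pd4-C2 measures 2.15 Å; it is 2.01 Å in the starting form and 2.35 Å in the final form. C2-C5 passes from 1.48 Å in the starting form to 1.40 Å at the top of the barrier and to 1.35 Å in the final form. Last come the atoms that stay on the metal throughout. At the top of the barrier Pd4-P1 measures 2.35 Å; it is 2.43 Å in the starting form and 2.29 Å in the final form. Pd4-Br6 is 2.49 Å in the starting form, 2.55 Å at the top of the barrier and 2.59 Å in the final form. At the top of the barrier the angle C2-Pd4-Br6 comes to 88°; it is 88° in the starting form and 80° in the final form.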